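What is the barrier of the step `C[N+:3](C)(C)[N-:4][C:8](=[O:1])[c:7]1cccc(Br)c1>>C[N:3](C)C.Brc1ccc[c:7]([N:4]=[C:8]=[O:1])c1`, and how many numbers can one saddle point carry?

C7-N4 has to form, and C7-C8 and N4-N3 have to break. N3 carries three methyl groups and a formal positive charge, N4 a formal negative charge, and C8 bears O1. C8-N4 rises to a double bond in the drawn product. The step drawn here, read from left to right, is a Curtius-type rearrangement of an N-acyl aminimide, the carbon group passing from the acyl carbon to nitrogen as the tertiary amine leaves.

Three things stay open: which kind of energy does a quoted barrier belong to, how far apart do the kinds lie, and from which point does the count start? Unless something else is named, an energy here is an electronic energy at ωB97M-V/def2-TZVP on geometries from B3LYP-D3(BJ)/def2-SVP in the gas phase and a barrier is counted from the reactant at its lowest located minimum.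

Take the kinds in turn, beginning with the bare electronic energy. The calculation starts the series with a barrier of 39.9 kcal/mol in electronic energy above the reactant at its lowest located minimum at ωB97M-V/def2-TZVP//B3LYP-D3(BJ)/def2-SVP in the gas phase. With the zero-point term comes a barrier of 35.8 kcal/mol in electronic energy with zero-point energy above the reactant at its lowest located minimum at ωB97M-V/def2-TZVP//B3LYP-D3(BJ)/def2-SVP in the gas phase. Enthalpy brings a barrier of 36.7 kcal/mol in enthalpy above the reactant at its lowest located minimum at ωB97M-V/def2-TZVP//B3LYP-D3(BJ)/def2-SVP in the gas phase. Free energy in its harmonic form comes out as a barrier of 34.0 kcal/mol in free energy (harmonic, 1 atm) above the reactant at its lowest located minimum at ωB97M-V/def2-TZVP//B3LYP-D3(BJ)/def2-SVP in the gas phase. The treatment of low modes gives a barrier of 34.5 kcal/mol in free energy (low modes after Grimme, 1 atm) above the reactant at its lowest located minimum at ωB97M-V/def2-TZVP//B3LYP-D3(BJ)/def2-SVP in the gas phase.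

The standard state of a free energy for a dissolved species is the reference concentration to which that free energy is referred, whereas for a gas the reference is a pressure. Referred to concentration, the harmonic form stands at a barrier of 34.0 kcal/mol in free energy (harmonic, 1 M) above the reactant at its lowest located minimum at ωB97M-V/def2-TZVP//B3LYP-D3(BJ)/def2-SVP in the gas phase, and the form with treated low modes at a barrier of 34.5 kcal/mol in free energy (low modes after Grimme, 1 M) above the reactant at its lowest located minimum at ωB97M-V/def2-TZVP//B3LYP-D3(BJ)/def2-SVP in the gas phase.

From where is the barrier counted? The left side holds one molecule, so the count starts from that species alone. Its lowest minimum is one zero, and the minimum at the reactant end of the path is a second: from that second zero the saddle point stands at a barrier of 39.9 kcal/mol in electronic energy above the minimum at the reactant end of the path at ωB97M-V/def2-TZVP//B3LYP-D3(BJ)/def2-SVP in the gas phase.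

The step leads to `CN(C)C` and `O=C=Nc1cccc(Br)c1`. The step has a -22.1 kcal/mol reaction energy in electronic energy between the minima at the two ends of the path at ωB97M-V/def2-TZVP//B3LYP-D3(BJ)/def2-SVP in the gas phase. It also has a -26.9 kcal/mol reaction energy in electronic energy between the minima at the two ends of the path at B3LYP-D3(BJ)/def2-SVP in the gas phase.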